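`Cl[C:2]1=[CH:13][CH2:9][CH2:1][CH:8]=[CH:7]1.N#C/[CH:6]=[CH:4]\C#N`

Which bonds have to be made and broken among H9, H1, C9, C1, C6 and C4 in `Cl[C:2]1=[CH:13][CH2:9][CH2:1][CH:8]=[CH:7]1.N#C/[CH:6]=[CH:4]\C#N>>Cl[c:2]1[cH:13][cH:9][cH:1][cH:8][cH:7]1.N#C[CH2:6][CH2:4]C#N`?

As drawn, from left to right, this step is a transfer of two hydrogens from a dihydroarene to an alkene, drawn as one step.

What carries the two hydrogens at the start? The molecule `Cl[C:2]1=[CH:13][CH2:9][CH2:1][CH:8]=[CH:7]1` is a carbon ring of six atoms, in the sequence C2, C13, C9, C1, C8, C7. It holds two double bonds, C2-C13 and C8-C7, and the single bond C7-C2 joins them. C9 and C1 are neighbouring ring methylene groups: C9 bears H9 and one other hydrogen, and C1 bears H1 and one other hydrogen. Chlorine sits on C2, and C13, C8 and C7 each bear one hydrogen.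

What receives them? The alkene `N#C/[CH:6]=[CH:4]\C#N` has a double bond between C6 and C4. Each of these two carbons bears one hydrogen and one cyano group, and the two cyano groups are drawn cis.

Which bonds to hydrogen change? H9-C9 breaks and C1-H1 breaks, in the ring. On the alkene, H9-C6 forms and H1-C4 forms.

What becomes of the bonds between carbons? C6-C4 drops to a single bond. In the ring, every bond changes: C9-C1, C9-C13, C1-C8 and C7-C2 gain double-bond character, while C2-C13 and C8-C7 give up double-bond character.

What is new in the products? The ring of `Cl[c:2]1[cH:13][cH:9][cH:1][cH:8][cH:7]1` is a benzene ring, with chlorine on C2 and one hydrogen on each of the other five ring carbons. In `N#C[CH2:6][CH2:4]C#N`, a single bond joins C6 and C4, and each of them now bears two hydrogens and a cyano group.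

In this class two molecules meet at the saddle point; level, geometries and harmonic frequencies: B3LYP-D3(BJ)/def2-SVP; ideal gases, 298.15 K, 1 atm each; barriers count from the separated molecules. From electronic to Gibbs free energy a barrier adds three changes: zero-point energy, thermal enthalpy, and entropy times minus the temperature. In electronic energy 20.8 kcal/mol, in free energy 29.5 kcal/mol: this reaction's correction comes to +8.7 kcal/mol. By itself the entropy term is +12.3 kcal/mol: two molecules that moved freely are one unit at the saddle point, and that motion is now vibration. 33 reactions counted for the class: a median correction of +8.8 kcal/mol, four in five between +8.5 kcal/mol and +9.8 kcal/mol; here it lies inside that range. Among these reactions a correction of +8.8 kcal/mol brought the electronic barrier to the one in free energy, within a margin of 1.0 kcal/mol, in at least four cases in five. 20.8 kcal/mol plus 8.8 kcal/mol makes 29.6 kcal/mol; computed: 29.5 kcal/mol; the gap, 0.1 kcal/mol, lies inside the margin. With the geometries unchanged, a better level, ωB97M-V/def2-TZVP, gives this step an electronic barrier of 31.6 kcal/mol.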